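Let us begin with what sits on the reacting atoms in `Clc1cccc(S[C:3]([O:4][CH2:2][CH:9]=[CH2:6])=[S:7])c1>>Clc1cccc(S[C:3](=[O:4])[S:7][CH2:6][CH:9]=[CH2:2])c1`. On the left, C3 bears S7 as a double-bonded sulfur, O4 as a single-bonded oxygen, and a second sulfur that carries the chlorophenyl ring. O4 carries the allyl chain, with C2 as its methylene end, C9 as its middle carbon and C6 as its terminal alkene carbon. On the right, S7 carries that chain through C6, and O4 is a double-bonded oxygen on C3. So S7-C6 forms and O4-C2 breaks. C3-O4 rises to a double bond and S7-C3 drops to a single bond. C2-C9 rises to a double bond and C9-C6 drops to a single bond.

The step drawn here, read from left to right, is a concerted [3,3] rearrangement of an O-allylic thiono compound to the S-allylic thiolo compound.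

In the calculation, the reacting atoms form a six-membered ring, and its shape is a boat.

Now let us follow the forecaster through the structures. The forecaster reasoned that trading a carbon-sulfur double bond and a carbon-oxygen single bond for a carbon-oxygen double bond and a carbon-sulfur single bond would make the step clearly exothermic. The forecaster argued that the carbonyl pi bond would be much the stronger, and it reasoned that the carbon-sulfur single bond would give away little against the carbon-oxygen one. The forecaster judged that the arylthio group on C3 would be a spectator. The forecaster reasoned that a long forming carbon-sulfur bond and a weak breaking carbon-oxygen bond would keep the barrier down. The forecaster expected a boat to cost extra over a chair because of eclipsing and poorer alignment of the terminal orbitals.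

Before we count anything, the level is ωB97M-V/def2-TZVP//B3LYP-D3(BJ)/def2-SVP in the gas phase and the energies are given in electronic energy, unless something else is named; a barrier is counted from the reactant at its lowest located minimum. The calculation arrives at a 30.8 kcal/mol barrier in electronic energy above the reactant at its lowest located minimum at ωB97M-V/def2-TZVP//B3LYP-D3(BJ)/def2-SVP in the gas phase. As for the height of the saddle point, the blind forecast of 30.0 kcal/mol for the barrier in electronic energy above the reactant at its lowest located minimum at ωB97M-V/def2-TZVP//B3LYP-D3(BJ)/def2-SVP in the gas phase lies 0.8 kcal/mol under the calculated value and counts as a hit.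

From where do we count? The minimum at the reactant end of the path is a starting point of its own, and that count gives a 28.6 kcal/mol barrier in electronic energy above the minimum at the reactant end of the path at ωB97M-V/def2-TZVP//B3LYP-D3(BJ)/def2-SVP in the gas phase.

Next we keep the structures and change the level. Keeping the structures of the saddle point and of the minima on both sides as B3LYP-D3(BJ)/def2-SVP gave them, the barrier in electronic energy above the reactant at its lowest located minimum in the gas phase is 25.3 kcal/mol at B3LYP-D3(BJ)/def2-SVP, 30.0 kcal/mol at ωB97X-D/6-311+G(d,p), 32.1 kcal/mol at ωB97X-D/def2-SVP and 30.8 kcal/mol at ωB97M-V/def2-TZVP. We take the shifts one at a time. Going from B3LYP-D3(BJ)/def2-SVP to ωB97X-D/6-311+G(d,p)//B3LYP-D3(BJ)/def2-SVP, in electronic energy in the gas phase, raises the barrier, counted from the reactant at its lowest located minimum, by 4.7 kcal/mol. On the same footing, going from B3LYP-D3(BJ)/def2-SVP to ωB97X-D/def2-SVP//B3LYP-D3(BJ)/def2-SVP, in electronic energy in the gas phase, raises the barrier, counted from the reactant at its lowest located minimum, by 6.8 kcal/mol.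

Last we wrap the molecule in a continuum. Going from the gas phase to a conductor-like polarizable continuum model of toluene at B3LYP-D3(BJ)/def2-SVP, in electronic energy, lowers the barrier, counted from the reactant at its lowest located minimum, by 1.1 kcal/mol. Alongside that, going from the gas phase to the SMD (solvation model based on density) continuum model of toluene at B3LYP-D3(BJ)/def2-SVP, in electronic energy, lowers the barrier, counted from the reactant at its lowest located minimum, by 1.3 kcal/mol. We then turn to the second solvent. Going from the gas phase to a conductor-like polarizable continuum model of acetonitrile at B3LYP-D3(BJ)/def2-SVP, in electronic energy, lowers the barrier, counted from the reactant at its lowest located minimum, by 2.1 kcal/mol. Alongside that too, going from the gas phase to the SMD (solvation model based on density) continuum model of acetonitrile at B3LYP-D3(BJ)/def2-SVP, in electronic energy, lowers the barrier, counted from the reactant at its lowest located minimum, by 2.4 kcal/mol.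

We finish with where the step leads. The path ends with a -15.7 kcal/mol reaction energy in electronic energy between the minima at the two ends of the path at ωB97M-V/def2-TZVP//B3LYP-D3(BJ)/def2-SVP in the gas phase. The geometry's own level has a -13.9 kcal/mol reaction energy in electronic energy between the minima at the two ends of the path at B3LYP-D3(BJ)/def2-SVP in the gas phase. The separate molecules have a -13.4 kcal/mol reaction energy in electronic energy between the separate, relaxed molecules of the two sides at ωB97M-V/def2-TZVP//B3LYP-D3(BJ)/def2-SVP in the gas phase. The blind forecast of -17.0 kcal/mol for the reaction energy in electronic energy between the separate, relaxed molecules of the two sides at ωB97M-V/def2-TZVP//B3LYP-D3(BJ)/def2-SVP in the gas phase lies 3.6 kcal/mol under the calculated value.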